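What does this step do to its atoms, and what does the calculation give for its barrier?

Let us start from the groups on and next to the reacting atoms, as drawn in `C[C:2]#[N+:5][O-:1].O=C1C=C(Br)C(=O)[CH:4]=[CH:8]1>>C[C:2]1=[N:5][O:1][C@H:8]2C(=O)C=C(Br)C(=O)[C@@H:4]12`. As drawn, from left to right, this step is a 1,3-dipolar cycloaddition of a nitrile oxide to an alkene.

In `C[C:2]#[N+:5][O-:1]` a methyl group sits on C2, which stands at one end of the three-atom chain C2, N5, O1. C2 is triply bonded to N5, N5 carries a formal positive charge, and the terminal oxygen O1 carries a formal negative charge. The other molecule, `O=C1[CH:8]=[CH:4]C(=O)C(Br)=C1`, is a six-membered ring of carbon atoms with two carbonyl groups at opposite positions and two ring double bonds. One of these double bonds is C4-C8. C4 and C8 each bear one hydrogen, and each is bonded directly to a carbonyl carbon. The second ring double bond carries the bromine. The bromine-bearing carbon is bonded to the carbonyl carbon next to C4, and the neighbouring ring carbon, which bears a hydrogen, is bonded to the carbonyl carbon next to C8. The bromine thus stands on neither C4 nor C8.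

Now the changes. Two bonds form: C2-C4 joins the nitrile oxide's carbon to one alkene carbon, and O1-C8 joins its oxygen to the other. C2-N5 drops to a double bond, and C4-C8 drops to a single bond. The product carries a new five-membered ring of C2, N5, O1, C8 and C4, which shares the C4-C8 bond with the six-membered ring. C2 now bears its methyl group and a double bond to N5, C4 bears C2 and a hydrogen, and C8 bears O1 and a hydrogen.

Geometries from B3LYP-D3(BJ)/def2-SVP; on them electronic energies in the gas phase, barriers from the separated molecules. -3.5 kcal/mol: by so much this step's barrier moves from M06-2X/def2-TZVP, 11.1 kcal/mol, to ωB97M-V/def2-TZVP, 7.6 kcal/mol. Of its class 1,453 steps are computed alike: for them that move has a median of -3.1 kcal/mol, and eight of ten lie between -3.7 kcal/mol and -2.2 kcal/mol: this step lies inside that span. The barrier at M06-2X/def2-TZVP with the class's median added came within 0.9 kcal/mol of the barrier at ωB97M-V/def2-TZVP in eight of ten or more of these steps: allow for as much on a next step of the class. For this step too the sum came within the allowance: 8.0 kcal/mol, 0.4 kcal/mol from its barrier at ωB97M-V/def2-TZVP.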